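The opening thought comes from the drawing alone: `C[SiH2:8][CH2:5][C@H:6](C#N)[F:4]>>C[SiH2:8][F:4].N#C[CH:6]=[CH2:5]`. Si8 stands on C5 and F4 stands on the neighbouring C6. Si8-F4 forms, Si8-C5 breaks, C6-F4 breaks, and C5-C6 rises to a double bond. The step drawn here, read from left to right, is a four-centre beta-elimination of a 2-substituted ethylsilane.

The forecaster pictured silicon reaching across to pull fluorine off the neighbouring carbon. It reasoned that fluorine would leave C6 with its electron pair. It also reasoned that the electrons of Si8-C5 would fold over to build the new pi bond. The forecaster pictured a puckered cyclic arrangement of Si8, C5, C6 and F4, and it judged that this arrangement would carry a real cost in its angles at all three backbone atoms. The appetite of silicon for fluorine was thought to offset this cost only in part. The forecaster expected C6 to take on some cationic character as fluorine departed. It reasoned that the cyano group on C6 would resist that character and push the barrier up. C5 should gain some carbanion-like character, and the forecaster thought that silicon would help there. The new double bond should also conjugate with the cyano group, and the forecaster expected this to give some late compensation. The forecaster judged the net of these effects and named a figure for the barrier.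

For the geometry, the forecaster reasoned that C6-F4 would have to stretch well beyond its resting length before silicon could capture fluorine. Si8-F4 was thought to be still forming at the saddle point, and it should stay longer than a finished silicon-fluorine bond. The forecaster judged both of these partial bonds to be comparably advanced, with Si8-C5 partly loosened. It concluded that the transition state would be central.

The calculation locates a saddle point with a single imaginary frequency of 519i cm-1. Of the stretching of the three forming and breaking bonds in the imaginary mode, C6-F4 makes up 61%. The carbon-fluorine bond comes up next, with C6-F4 measuring 1.39 Å at the reactant end of the path and C6-F4 measuring 1.79 Å at the transition state. The forecast of 1.95 Å for C6-F4 was 0.16 Å too long. The silicon-fluorine contact has Si8-F4 measuring 1.65 Å at the product end of the path and Si8-F4 measuring 1.92 Å at the transition state. The forecast of 1.85 Å for Si8-F4 was 0.07 Å too short, which counts as a hit. The silicon-carbon bond has Si8-C5 measuring 1.91 Å at the reactant end of the path and Si8-C5 measuring 2.16 Å at the transition state.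

Now the energies of these structures. Here, unless something else is named, an energy here is an electronic energy at ωB97X-D/def2-SVP on geometries from B3LYP-D3(BJ)/def2-SVP in the gas phase and a barrier is counted from the reactant at its lowest located minimum. The overall change is a reaction energy that comes to -12.4 kcal/mol in electronic energy between the separate, relaxed molecules of the two sides at ωB97X-D/def2-SVP//B3LYP-D3(BJ)/def2-SVP in the gas phase. For the climb to the saddle point, one set of structures, the saddle point and the minima on both sides as optimised at B3LYP-D3(BJ)/def2-SVP, gives a barrier in electronic energy above the reactant at its lowest located minimum in the gas phase of 37.8 kcal/mol at B3LYP-D3(BJ)/def2-SVP, 36.0 kcal/mol at B3LYP/6-31G(d), 42.8 kcal/mol at M06-2X/6-311+G(d,p), 39.8 kcal/mol at PBE0-D3(BJ)/def2-SVP and 42.3 kcal/mol at ωB97X-D/def2-SVP. The blind forecast of 38.0 kcal/mol for the barrier in electronic energy above the reactant at its lowest located minimum at ωB97X-D/def2-SVP//B3LYP-D3(BJ)/def2-SVP in the gas phase was 4.3 kcal/mol too low.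

How far have the bonds come at the saddle point? Charges are IAO charges and bond orders are Wiberg bond orders in the IAO basis, at B3LYP-D3(BJ)/def2-SVP. The optimised structure has a bond order of 0.36 for Si8-F4 at the transition state, a bond order of 0.50 for Si8-C5 and a bond order of 0.39 for C6-F4, along with a bond order of 1.31 for C5-C6. The bond order of C6-F4 at the transition state, 0.39, is smaller than that of Si8-C5, 0.50. Si8-F4 stands at 52% of its change in bond order at the transition state, and Si8-C5 stands at 43% of its change in bond order. C6-F4 stands at 55% of its change in bond order. C6-F4 and Si8-F4 are about equally far along at the transition state. The three forming and breaking bonds have made 50% of their change in bond order on average at the transition state, with a synchronicity of 0.93 at the transition state. Along the path the bonds change in one stage. The blind forecast that the transition state would be central holds: this is a central transition state. With the geometries unchanged, a better level, ωB97M-V/def2-TZVP, gives this step a reaction energy of -20.5 kcal/mol. ωB97M-V/def2-TZVP also gives this step a barrier of 37.6 kcal/mol, though there it is not clearly the better level.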